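`[CH:1]#[N+:4][CH2-:3].Brc1ccc([C:6]#[CH:2])cc1`

Two bonds have to be made, C1-C2 and C3-C6, and none has to be broken, in the reaction `[CH:1]#[N+:4][CH2-:3].Brc1ccc([C:6]#[CH:2])cc1>>Brc1ccc([C:6]2=[CH:2][CH:1]=[N:4][CH2:3]2)cc1`. As drawn, from left to right, this step is a 1,3-dipolar cycloaddition of a nitrile ylide to an alkyne.

The nitrile ylide `[CH:1]#[N+:4][CH2-:3]` is a chain of three atoms, C1, N4 and C3. C1 carries one hydrogen and is tied to N4 by a triple bond. N4 carries no hydrogen and has the formal positive charge. C3 carries two hydrogens and the formal negative charge, and a single bond joins it to N4. C1 and C3, the two ends of the chain, are the atoms that take up the new bonds, while N4 stays in the middle and gains no new partner.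

The alkyne `Brc1ccc([C:6]#[CH:2])cc1` has a terminal triple bond, C2-C6. C2 is the end carbon and carries one hydrogen. C6 is the inner carbon: it carries no hydrogen and is bonded directly to a benzene ring, and that ring has a bromine atom at the position para to C6. The benzene ring and its bromine take no part in the bond changes as drawn.

The labels fix the pairing: C1 bonds to the end carbon C2, and C3 bonds to the aryl-bearing carbon C6. C2-C6 drops to a double bond. The product `Brc1ccc([C:6]2=[CH:2][CH:1]=[N:4][CH2:3]2)cc1` has a new five-membered ring made of C6, C2, C1, N4 and C3, with a double bond between C1 and N4. C3 is now a ring methylene between N4 and C6, and C6 still bears the bromophenyl ring. The product is drawn with neutral atoms throughout.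

Both barriers are electronic energies in the gas phase, counted from the separated molecules, on geometries from B3LYP-D3(BJ)/def2-SVP. This step's barrier is 5.6 kcal/mol at B3LYP-D3(BJ)/def2-SVP and 7.2 kcal/mol at B3LYP-D3(BJ)/def2-TZVP: it moves by +1.6 kcal/mol. Of its class 50 steps are computed alike: for them that move has a median of +1.6 kcal/mol, and eight of ten lie between +1.3 kcal/mol and +2.2 kcal/mol: this step lies inside that span. A next step of this class computed alike: its barrier at B3LYP-D3(BJ)/def2-SVP plus the class's median, give or take 0.6 kcal/mol, is what to expect at B3LYP-D3(BJ)/def2-TZVP: it held in eight of ten or more of these steps. For this step the sum is 7.2 kcal/mol and the barrier at B3LYP-D3(BJ)/def2-TZVP 7.2 kcal/mol: 0.0 kcal/mol apart, within the allowance; taken as it is, the barrier at B3LYP-D3(BJ)/def2-SVP misses that at B3LYP-D3(BJ)/def2-TZVP by 1.6 kcal/mol; this step is one of the 50 steps counted.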